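Look first at what sits on the reacting atoms. In `Br[C:8]#[N+:2][O-:4]` the carbon C8 carries a bromine, N2 bears the formal positive charge and O4 the formal negative one. In `CN(C)/[CH:3]=[CH:9]/C=O` the carbon C3 carries the dimethylamino group and its neighbour C9 carries the aldehyde group. What has to happen? C8-C9 forms and O4-C3 forms, and the result is `CN(C)[C@@H:3]1[O:4][N:2]=[C:8](Br)[C@H:9]1C=O`, a ring with the bromine, the aldehyde group and the amino group on its three carbons. At the saddle point the reacting atoms make a ring of five atoms, with the aldehyde group turned s-cis to the reacting C3-C9 double bond.

How high would you put the climb from the drawing alone? The forecaster reasoned that the amino group pushes electron density through the double bond toward the aldehyde end. It thought that C9 would be the nucleophilic carbon and C3 the positively polarized one. The forecaster judged C8 to be the natural partner of C9, and it expected O4 to pair with C3. With partners so well suited the barrier should be low, though the forecaster thought that breaking the push-pull conjugation would add to it. The forecaster expected a strong release of energy from trading multiple bonds for new single bonds, and it expected the lost conjugation of the enal to trim that release.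

Now you need a convention: the level is ωB97M-V/def2-TZVP//B3LYP-D3(BJ)/def2-SVP in the gas phase and the energies are given in electronic energy, unless something else is named; a barrier is counted from the separated molecules. For this saddle point the calculation finds a barrier of 8.2 kcal/mol in electronic energy above the separated molecules at ωB97M-V/def2-TZVP//B3LYP-D3(BJ)/def2-SVP in the gas phase. On the barrier, the blind forecast of 11.0 kcal/mol for the barrier in electronic energy above the separated molecules at ωB97M-V/def2-TZVP//B3LYP-D3(BJ)/def2-SVP in the gas phase came out 2.8 kcal/mol too high. The product side comes with a reaction energy in electronic energy between the separate, relaxed molecules of the two sides at ωB97M-V/def2-TZVP//B3LYP-D3(BJ)/def2-SVP in the gas phase that comes to -48.3 kcal/mol. The blind forecast of -44.0 kcal/mol for the reaction energy in electronic energy between the separate, relaxed molecules of the two sides at ωB97M-V/def2-TZVP//B3LYP-D3(BJ)/def2-SVP in the gas phase came out 4.3 kcal/mol too high.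

Is that the only number you may call the barrier? Walk through the kinds of energy. With zero-point energy you get a barrier of 8.5 kcal/mol in electronic energy with zero-point energy above the separated molecules at ωB97M-V/def2-TZVP//B3LYP-D3(BJ)/def2-SVP in the gas phase. In enthalpy the same saddle point has a barrier of 7.9 kcal/mol in enthalpy above the separated molecules at ωB97M-V/def2-TZVP//B3LYP-D3(BJ)/def2-SVP in the gas phase. The free energy of activation is the free energy of the transition state minus that of the starting point, at a stated temperature and standard state. Here going from electronic energy to free energy (harmonic, 1 atm) at B3LYP-D3(BJ)/def2-SVP in the gas phase raises the barrier, counted from the separated molecules, by 12.3 kcal/mol. Treating the low modes after Grimme leads to a barrier of 20.7 kcal/mol in free energy (low modes after Grimme, 1 atm) above the separated molecules at ωB97M-V/def2-TZVP//B3LYP-D3(BJ)/def2-SVP in the gas phase. Changing the standard state as well leaves you with a barrier of 18.8 kcal/mol in free energy (low modes after Grimme, 1 M) above the separated molecules at ωB97M-V/def2-TZVP//B3LYP-D3(BJ)/def2-SVP in the gas phase.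

And from where do you count? The two partners form a complex on their way in, and from there the climb is a barrier of 15.6 kcal/mol in electronic energy above the complex of the two partners at ωB97M-V/def2-TZVP//B3LYP-D3(BJ)/def2-SVP in the gas phase. In free energy that zero gives a barrier of 17.1 kcal/mol in free energy (low modes after Grimme, 1 atm) above the complex of the two partners at ωB97M-V/def2-TZVP//B3LYP-D3(BJ)/def2-SVP in the gas phase. As for the distance between the two zeros, counted from the complex of the two partners the barrier in electronic energy at B3LYP-D3(BJ)/def2-SVP in the gas phase is 9.1 kcal/mol higher than counted from the separated molecules. One caution: in a basis of this size each partner borrows the other's basis functions once the two are close, which lowers the complex and the transition state by a few kcal/mol against the separated molecules (basis-set superposition).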